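`CO[C@@H:8]([CH:3]=[CH2:1])[CH2:2][C:5](F)=[CH2:6]`

A: Start with the reactant as drawn. C8 carries a methoxy group, a hydrogen and a vinyl arm made of C3 and C1. C8 is also joined to the methylene carbon C2, and C2 leads to C5, which carries the fluorine and a double bond to the methylene end C6. With labels, the step reads `CO[C@@H:8]([CH:3]=[CH2:1])[CH2:2][C:5](F)=[CH2:6]>>CO/[CH:8]=[CH:3]\[CH2:1][CH2:6][C:5](F)=[CH2:2]`

B: Then which bonds change in the drawing?

A: C1-C6 forms and C8-C2 breaks. C3-C8 rises to a double bond and C2-C5 rises to a double bond, while C1-C3 drops to a single bond and C5-C6 drops to a single bond. The methoxy group stays on C8 and the fluorine stays on C5.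

A: The step drawn here, read from left to right, is a Cope rearrangement.

B: Where does the geometry come from?

A: The saddle point and the minima on both sides were optimised at B3LYP-D3(BJ)/def2-SVP. At the saddle point the reacting atoms form a ring of six atoms, in a boat.

B: How high is the barrier, and how far does the number differ from level to level?

A: The level is B3LYP-D3(BJ)/def2-SVP in the gas phase, the energies are given in electronic energy and a barrier is counted from the reactant at its lowest located minimum, unless something else is named. For this rearrangement the calculation finds a 37.3 kcal/mol barrier above the reactant at its lowest located minimum, in electronic energy at B3LYP-D3(BJ)/def2-SVP in the gas phase.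

B: And the levels on the other basis sets, one by one?

A: One entry is a 38.0 kcal/mol barrier above the reactant at its lowest located minimum, in electronic energy at B3LYP-D3(BJ)/6-31G(d)//B3LYP-D3(BJ)/def2-SVP in the gas phase. Its partner on that basis set gives a 40.8 kcal/mol barrier above the reactant at its lowest located minimum, in electronic energy at B3LYP/6-31G(d)//B3LYP-D3(BJ)/def2-SVP in the gas phase. Next comes a 40.1 kcal/mol barrier above the reactant at its lowest located minimum, in electronic energy at PBE0-D3(BJ)/def2-SVP//B3LYP-D3(BJ)/def2-SVP in the gas phase. Then the calculation has a 42.4 kcal/mol barrier above the reactant at its lowest located minimum, in electronic energy at M06-2X/6-311+G(d,p)//B3LYP-D3(BJ)/def2-SVP in the gas phase. The list closes with a 44.6 kcal/mol barrier above the reactant at its lowest located minimum, in electronic energy at ωB97X-D/def2-TZVP//B3LYP-D3(BJ)/def2-SVP in the gas phase.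

B: What about the two ends of the path, reactant and product?

A: For that pair the calculation has a -3.3 kcal/mol reaction energy between the reactant and the product, each at its lowest located minimum, in electronic energy at B3LYP-D3(BJ)/def2-SVP in the gas phase and a -2.4 kcal/mol reaction energy between the reactant and the product, each at its lowest located minimum, in electronic energy at B3LYP-D3(BJ)/6-31G(d)//B3LYP-D3(BJ)/def2-SVP in the gas phase. The next two entries are a -3.6 kcal/mol reaction energy between the reactant and the product, each at its lowest located minimum, in electronic energy at B3LYP/6-31G(d)//B3LYP-D3(BJ)/def2-SVP in the gas phase and a -3.9 kcal/mol reaction energy between the reactant and the product, each at its lowest located minimum, in electronic energy at PBE0-D3(BJ)/def2-SVP//B3LYP-D3(BJ)/def2-SVP in the gas phase. The remaining two are a -1.8 kcal/mol reaction energy between the reactant and the product, each at its lowest located minimum, in electronic energy at M06-2X/6-311+G(d,p)//B3LYP-D3(BJ)/def2-SVP in the gas phase and a -2.9 kcal/mol reaction energy between the reactant and the product, each at its lowest located minimum, in electronic energy at ωB97X-D/def2-TZVP//B3LYP-D3(BJ)/def2-SVP in the gas phase.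

B: Now the barriers again, each set against the level of the geometry. What is the gap for the first entry?

A: Set against B3LYP-D3(BJ)/def2-SVP, B3LYP-D3(BJ)/6-31G(d)//B3LYP-D3(BJ)/def2-SVP moves the barrier, counted from the reactant at its lowest located minimum, by 0.7 kcal/mol: the two values count as about the same; both barriers are in electronic energy in the gas phase.

B: And its partner?

A: Set against B3LYP-D3(BJ)/def2-SVP, B3LYP/6-31G(d)//B3LYP-D3(BJ)/def2-SVP raises the barrier, counted from the reactant at its lowest located minimum, by 3.5 kcal/mol; both barriers are in electronic energy in the gas phase.

B: The next level?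

A: Set against B3LYP-D3(BJ)/def2-SVP, PBE0-D3(BJ)/def2-SVP//B3LYP-D3(BJ)/def2-SVP raises the barrier, counted from the reactant at its lowest located minimum, by 2.8 kcal/mol; both barriers are in electronic energy in the gas phase.

B: And the one after that?

A: Set against B3LYP-D3(BJ)/def2-SVP, M06-2X/6-311+G(d,p)//B3LYP-D3(BJ)/def2-SVP raises the barrier, counted from the reactant at its lowest located minimum, by 5.1 kcal/mol; both barriers are in electronic energy in the gas phase.

B: That leaves one level on the list.

A: Set against B3LYP-D3(BJ)/def2-SVP, ωB97X-D/def2-TZVP//B3LYP-D3(BJ)/def2-SVP raises the barrier, counted from the reactant at its lowest located minimum, by 7.3 kcal/mol; both barriers are in electronic energy in the gas phase.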